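`Cl[C:3]#[N+:1][O-:5].CO/[CH:4]=[CH:9]\C`

Two bonds have to be made here, C3-C9 and O5-C4, and nothing is cut outright. The two starting materials are `Cl[C:3]#[N+:1][O-:5]` and `CO/[CH:4]=[CH:9]\C`, and what comes out is `CO[C@@H:4]1[O:5][N:1]=[C:3](Cl)[C@@H:9]1C`.

Read the drawings atom by atom. In the chlorinated partner, C3 carries the chlorine and is triply bonded to N1, which bears a formal positive charge. N1 is in turn bonded to O5, which bears the formal negative charge. In the other partner, C4 carries the methoxy group and C9 carries a methyl group, and a double bond joins these two carbons. In the product, C3 is attached to C9 and O5 is attached to C4, so a ring of five atoms has closed, made up of C4, O5, N1, C3 and C9. Inside that ring the drawing also changes in two places. C3-N1 drops to a double bond. C9-C4 drops to a single bond. The chlorine stays on C3, the methoxy group stays on C4 and the methyl group stays on C9.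

That leaves a chemist with a few plain questions. How high is the climb? Where on the way from starting materials to ring does the top of the climb lie? Do the two new bonds close together, or one after the other?

Two conventions are needed to follow the path. On the energies: energies are given in electronic energy at B3LYP-D3(BJ)/def2-SVP in the gas phase, unless something else is named, and a barrier is counted from the complex of the two partners. On the bonds: by bond order is meant the Wiberg bond order in the IAO basis.

Now walk from the reactant end toward the ring. The things to watch are the two gaps that must close, the one between the carbons C3 and C9 and the one between O5 and C4, and the energy that goes with them. The top of the path is the natural place to stop and look at both gaps. In the computed path, 19% into the stretch of the path in which the bonds change, the electronic energy at B3LYP-D3(BJ)/def2-SVP in the gas phase stands at 7.7 kcal/mol above the complex of the two partners; C3-C9 is 2.31 Å long (bond order 0.23), O5-C4 is 2.67 Å long (0.12). At that place the reacting atoms form a ring of five atoms.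

For the height of the climb, the geometry level's own result is a barrier in electronic energy above the complex of the two partners at B3LYP-D3(BJ)/def2-SVP in the gas phase that comes to 7.7 kcal/mol. On the same geometries, the second method gives a barrier in electronic energy above the complex of the two partners at ωB97M-V/def2-TZVP//B3LYP-D3(BJ)/def2-SVP in the gas phase that comes to 11.9 kcal/mol.

Beyond the top, the same two gaps remain the things to watch. What do the two contacts look like around the middle of the stretch, and where does the energy stand relative to the starting complex? The calculation finds that 49% into the stretch of the path in which the bonds change, the electronic energy at B3LYP-D3(BJ)/def2-SVP in the gas phase stands at 4.6 kcal/mol below the complex of the two partners; C3-C9 is 1.83 Å long (bond order 0.72), O5-C4 is 2.37 Å long (0.37).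

The lengths and bond orders at these two stops can be set side by side by the reader, bond for bond. What remains is the question of sequence for the two ring-closing bonds, and on that along the path C3-C9 changes before O5-C4.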